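`[CH2:3]=[N+:4]=[N-:9].O=S(=O)(c1ccc(Cl)cc1)[C:7]#[N:1]>>O=S(=O)(c1ccc(Cl)cc1)[C:7]1=[N:1][N:9]=[N:4][CH2:3]1`

`CC(=O)[CH:3]=[N+:4]=[N-:9].O=S(=O)(c1ccc(Cl)cc1)[C:7]#[N:1]>>CC(=O)[C@@H:3]1[N:4]=[N:9][N:1]=[C:7]1S(=O)(=O)c1ccc(Cl)cc1`

Taken from left to right as drawn, each of the two reactions is a 1,3-dipolar cycloaddition of a diazo compound to a cyano group.

A single position separates the two structures: C3 carries two hydrogen atoms in the hydrogen member, whereas in the acetyl member an acetyl group takes the place of one of them. On the left-hand side of each reaction stand two molecules. One is the diazo compound, with the chain C3, N4, N9, a positive formal charge on N4 and a negative one on N9. The other holds a cyano group, C7 triply bonded to N1, with C7 attached to the sulfur of a sulfonyl group that bears a para-chlorophenyl ring. On the right-hand side stands one molecule, built around a five-membered ring of C3, N4, N9, N1 and C7. Two bonds are new in both members: C3-C7 forms between the diazo carbon and the cyano carbon, and N9-N1 forms between the terminal diazo nitrogen and the cyano nitrogen. No pair of atoms bonded on the left-hand side is parted on the right-hand side. C3-N4 drops to a single bond, C7-N1 drops to a double bond, and the formal charges on N4 and N9 are gone. The group that differs stands directly on an atom whose bonds change: on the left-hand side the acetyl group is bonded to C3 of the diazo compound, and on the right-hand side to C3 of the ring, which is bonded to C7 and N4.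

Both reaction energies are defined alike: the difference between the separate, relaxed molecules of the two sides, with the left-hand side subtracted; the structures of reactants and products were optimised once, at B3LYP-D3(BJ)/def2-SVP, and both levels use them; lower means more negative or less positive, and a lower member is named only where the two differ by more than 1.0 kcal/mol; the reaction energies compared are electronic ones, for the gas phase.

The reaction energies at B3LYP-D3(BJ)/def2-SVP are -22.1 kcal/mol (the hydrogen member) and -13.3 kcal/mol (the acetyl member), so that the hydrogen member lies 8.8 kcal/mol lower.

For the reaction energy at ωB97M-V/def2-TZVP the calculation returns -24.5 kcal/mol for the hydrogen member and -13.0 kcal/mol for the acetyl member; the difference comes to 11.5 kcal/mol, and the lower value belongs to the hydrogen member.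

Run the acetyl member's reaction forwards and the hydrogen member's backwards, on paper: the energy of that exchange is the acetyl member's reaction energy less the hydrogen member's.

The hydrogen member's reaction energy shifts by -2.4 kcal/mol between B3LYP-D3(BJ)/def2-SVP and ωB97M-V/def2-TZVP; the acetyl member's shifts by +0.3 kcal/mol; the difference reads +8.8 kcal/mol at B3LYP-D3(BJ)/def2-SVP and +11.5 kcal/mol at ωB97M-V/def2-TZVP and so changes by 2.7 kcal/mol.

Within the class (50 counted pairs from 40 reactions), signs aside, the median is 2.4 kcal/mol for a reaction energy's shift and 0.5 kcal/mol for a difference's change, and 1.0 kcal/mol bounds the change in eight pairs out of ten; 41 pairs can be ranked at B3LYP-D3(BJ)/def2-SVP, and at ωB97M-V/def2-TZVP the ranking is unchanged in 36, reversed in none and lost, as too close, in 5; the pairs counted for the class include this pair.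

If a pair is a new one of this class, the difference at B3LYP-D3(BJ)/def2-SVP serves as the estimate at ωB97M-V/def2-TZVP, to within 1.0 kcal/mol eight times out of ten; the lower member stays the lower in 36 of 41 pairs that can be ranked; for a single reaction energy the median shift is 2.4 kcal/mol: at least twice a difference's 0.5 kcal/mol; the 1.0 kcal/mol reflects how the differences scatter, not how accurate either level is.

The rule, applied to this pair, misses by 2.7 kcal/mol, outside the 1.0 kcal/mol allowed; at B3LYP-D3(BJ)/def2-SVP as at ωB97M-V/def2-TZVP, the lower reaction energy belongs to the hydrogen member.

How often such an estimate holds was counted on some computed cases of the class; for further cases it may hold less often.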